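On seeing the structures, the forecaster pictured a four-centre shift. The reactant `C[C:2]1=[N:8][C:1]1(C)[C:4]1(C)[N:9]=[CH:7]1` joins two three-membered rings through the C1-C4 single bond. In the product `C[C:2]1([N:9]2[CH:7]=[C:4]2C)[N:8]=[C:1]1C` the second ring is attached through its nitrogen N9 to C2. As drawn, C2-N9 forms and C1-C4 breaks. Inside the rings the double bonds move as well. C2-N8 drops to a single bond and C1-N8 rises to a double bond. C4-C7 rises to a double bond and N9-C7 drops to a single bond. The reacting atoms C1, C2, N9 and C4 close a ring of four atoms at the transition state.

The forecaster reasoned that the lone pair of N9 would add to the imine carbon C2 while the link between the rings is cut. It thought the ring nitrogen would be a poor nucleophile, since its lone pair was thought to carry considerable s character. The forecaster argued that the methyl group on C2 should make this carbon less electrophilic. The forecaster judged the product to be worse off than the reactant, because the second ring would now carry its double bond between two ring carbons. In the forecaster's view the geometric demand of the four-centre shift, the unfavourable product ring and the weak nucleophile should all push the barrier up. The forecaster inferred that the transition state should look like the product. It expected the breaking bond to be stretched beyond a normal single bond, and it expected the forming bond to be close to its final length.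

The geometry comes next. The calculation gives lengths of 1.62 Å for C2-N9 and 1.95 Å for C1-C4 at the transition state. For reference, the path begins with a C1-C4 distance of 1.51 Å at the reactant end of the path and closes with a C2-N9 distance of 1.46 Å at the product end of the path. The saddle point carries a single imaginary frequency of 661i cm-1; within that mode C1-C4 makes up 73% of the stretching of the two forming and breaking bonds in the imaginary mode.

How far has each bond changed at this point? On the definitions, the charges are IAO charges and the bond orders are of Wiberg's kind, in the IAO basis, at B3LYP-D3(BJ)/def2-SVP. The calculation gives C2-N9 with a bond order of 0.74 at the transition state and C1-C4 with a bond order of 0.48. Expressed as progress, C2-N9 has covered 75% of the way to its product bond order, and C1-C4 has covered 51% of the way to its product bond order. Across both, the two forming and breaking bonds have made 63% of their change in bond order on average. The ring bonds stand between their drawn limits: the calculation gives C2-N8 with a bond order of 1.15 and C1-N8 with a bond order of 1.39, and in the second ring C4-C7 with a bond order of 1.39 and N9-C7 with a bond order of 1.30. On the charges, the calculation gives N9 with a charge of -0.27 e at the reactant end of the path and N9 with a charge of -0.27 e at the transition state. As for the course of the path, along the path the bonds change in one stage.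

The question of height remains. By convention, barriers are counted from the minimum at the reactant end of the path; unless something else is named they are given in electronic energy, in the gas phase, at M06-2X/def2-TZVP//B3LYP-D3(BJ)/def2-SVP. According to the calculation, on this one geometry the barrier in electronic energy above the minimum at the reactant end of the path in the gas phase comes to 56.3 kcal/mol at B3LYP-D3(BJ)/def2-SVP, 61.0 kcal/mol at ωB97M-V/def2-TZVP and 60.1 kcal/mol at M06-2X/def2-TZVP. The calculation also gives a reaction energy of 29.9 kcal/mol in electronic energy between the minima at the two ends of the path at M06-2X/def2-TZVP//B3LYP-D3(BJ)/def2-SVP in the gas phase.

The verdicts can now be taken item by item. On the barrier: the blind forecast of 40.0 kcal/mol for the barrier in electronic energy above the minimum at the reactant end of the path at M06-2X/def2-TZVP//B3LYP-D3(BJ)/def2-SVP in the gas phase came out 20.1 kcal/mol too low. On the forming bond: the blind forecast of 1.75 Å for C2-N9 at the transition state came out 0.13 Å too long, which counts as a hit. On the breaking bond: the forecast of 2.15 Å for C1-C4 came out 0.20 Å too long. On the position of the saddle point: the blind forecast that the transition state would be late holds: the saddle point is late.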